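Look at the reaction on the board and list the bonds that have to be made and broken: `CNC(=O)[CH:1]=[CH2:7].C[C:10](=[O:9])[O:3][OH:2]>>CNC(=O)[C@H:1]1[CH2:7][O:2]1.C[C:10]([OH:9])=[O:3]`. On the left you have the amide `C=CC(=O)NC` and the peracid `CC(=O)OO`; on the right, the ring product `CNC(=O)[C@H]1CO1` and the acid `CC(=O)O`.

Start with O2. In the peracid it is bonded to O3 and to H2, and in the ring product it is bonded to C1 and C7. So C7-O2 and C1-O2 form, and O2-H2 and O2-O3 break. What becomes of the carbon-carbon double bond? C7-C1 drops to a single bond, and C1, C7 and O2 make up a three-membered ring as drawn. Where does the hydrogen go? It ends up on the carbonyl oxygen of the peracid, so H2-O9 forms. Now look at C10. C10-O9 drops to a single bond, and O3-C10 rises to a double bond. O9, the carbonyl oxygen on the left, is therefore the hydroxyl oxygen on the right, and O3, a peroxide oxygen on the left, is the carbonyl oxygen on the right.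

Count them with me: three bonds form, two break, and three more change between single and double. What stays untouched? The amide group on C1 and the methyl group on C10 appear on both sides with their bonds unchanged. All of this belongs to one reaction step, with one saddle point between reactants and products. How high is that saddle point?

No structure was relaxed in a solvent: each number there rests on single points at the gas-phase geometries and is set against the gas phase; energies are electronic, at B3LYP-D3(BJ)/def2-SVP, the barrier counted from the complex of the two partners; 0.5 kcal/mol or less counts as about the same. For this saddle point the calculation gives a barrier of 23.2 kcal/mol in the gas phase. Acetonitrile lowers the barrier by 2.5 kcal/mol in the conductor-like model and lowers it by 2.0 kcal/mol in SMD. Toluene lowers the barrier by 1.4 kcal/mol in the conductor-like model and lowers it by 0.9 kcal/mol in SMD. In the conductor-like model the barrier comes out 1.1 kcal/mol lower in acetonitrile than in toluene. Charges are IAO charges. The named atoms are C1 and C7, the two alkene carbons of the amide, along with O2 and O3, the peroxide oxygens of the peracid, C10 and O9, its carbonyl carbon and oxygen, and H2, the hydrogen on O2; at them C7-O2, C1-O2 and H2-O9 form, O2-H2 and O2-O3 break, C7-C1 and C10-O9 drop to single bonds, and O3-C10 rises to a double bond. Signs aside, the named atoms bear about as much charge at the transition state as at the reactant end of the path. Of every 100 steps computed alike whose named atoms bear about as much charge, signs aside, at the transition state, acetonitrile in the conductor-like model lowers the barrier in 46, leaves it about the same in 36 and raises it in 18: this step is one of the 46 with the lower barrier; in SMD acetonitrile lowers this step's barrier.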